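A synthetic chemist's first look goes to the groups on the reacting atoms in `Fc1cc(F)cc([CH2:4][OH:5])c1.C1CC1[N:7]=[CH2:1]>>Fc1cc(F)cc([CH:4]=[O:5])c1.C1CC1[NH:7][CH3:1]`. C4 is the alcohol carbon, with O5, H4, a second hydrogen and a benzene ring bearing two fluorine atoms. O5 carries H5. On the other molecule, C1 is a bare methylene end, with two hydrogens and a double bond to N7. N7 carries the cyclopropyl group, a three-membered ring. So the two hydrogens to watch are H4 on C4 and H5 on O5, and the two atoms waiting for them are C1 and N7.

As drawn, from left to right, this step is an uncatalysed transfer of two hydrogens from an alcohol to an imine.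

Reading across the arrow, H4-C1 forms, H5-N7 forms, H4-C4 breaks and O5-H5 breaks. C4-O5 rises to a double bond and C1-N7 drops to a single bond.

The saddle point and the minima on both sides were optimised at B3LYP-D3(BJ)/def2-SVP, and each other level here is a single point on those geometries. When I read a barrier, I want its level beside it. How high is this saddle point at the level of the geometry? What does each other level give for it? And how many kilocalories separate each of those figures from the first one?

For the energies, what follows is electronic energy at B3LYP-D3(BJ)/def2-SVP in the gas phase, with each barrier counted from the separated molecules, wherever nothing else is named. Reaching the saddle point takes a barrier of 17.1 kcal/mol in electronic energy above the separated molecules at B3LYP-D3(BJ)/def2-SVP in the gas phase. The single points open with a barrier of 25.4 kcal/mol in electronic energy above the separated molecules at B3LYP/6-31G(d)//B3LYP-D3(BJ)/def2-SVP in the gas phase. Next on the list stands a barrier of 23.4 kcal/mol in electronic energy above the separated molecules at B3LYP/def2-SVP//B3LYP-D3(BJ)/def2-SVP in the gas phase. With the dispersion term back in the level's name, the step shows a barrier of 19.0 kcal/mol in electronic energy above the separated molecules at B3LYP-D3(BJ)/6-31G(d)//B3LYP-D3(BJ)/def2-SVP in the gas phase. A different family of levels gives a barrier of 25.4 kcal/mol in electronic energy above the separated molecules at M06-2X/6-31G(d)//B3LYP-D3(BJ)/def2-SVP in the gas phase. The last single point yields a barrier of 25.0 kcal/mol in electronic energy above the separated molecules at ωB97X-D/6-311+G(d,p)//B3LYP-D3(BJ)/def2-SVP in the gas phase.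

Now the two ends of the step, with `O=Cc1cc(F)cc(F)c1` and `CNC1CC1` on the right of the arrow. The geometry's own level has a reaction energy that comes to -10.7 kcal/mol in electronic energy between the separate, relaxed molecules of the two sides at B3LYP-D3(BJ)/def2-SVP in the gas phase. The single points begin with a reaction energy that comes to -11.8 kcal/mol in electronic energy between the separate, relaxed molecules of the two sides at B3LYP/6-31G(d)//B3LYP-D3(BJ)/def2-SVP in the gas phase. After that comes a reaction energy that comes to -10.6 kcal/mol in electronic energy between the separate, relaxed molecules of the two sides at B3LYP/def2-SVP//B3LYP-D3(BJ)/def2-SVP in the gas phase. The list continues with a reaction energy that comes to -11.9 kcal/mol in electronic energy between the separate, relaxed molecules of the two sides at B3LYP-D3(BJ)/6-31G(d)//B3LYP-D3(BJ)/def2-SVP in the gas phase. The step then shows a reaction energy that comes to -10.1 kcal/mol in electronic energy between the separate, relaxed molecules of the two sides at M06-2X/6-31G(d)//B3LYP-D3(BJ)/def2-SVP in the gas phase. The list closes on a reaction energy that comes to -9.7 kcal/mol in electronic energy between the separate, relaxed molecules of the two sides at ωB97X-D/6-311+G(d,p)//B3LYP-D3(BJ)/def2-SVP in the gas phase.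

Back to the barrier, for the gap at each level, in the same order as before. To begin, with B3LYP-D3(BJ)/def2-SVP as the reference, B3LYP/6-31G(d)//B3LYP-D3(BJ)/def2-SVP gives a barrier, counted from the separated molecules, that is 8.3 kcal/mol higher, in electronic energy in the gas phase. For the next entry, with B3LYP-D3(BJ)/def2-SVP as the reference, B3LYP/def2-SVP//B3LYP-D3(BJ)/def2-SVP gives a barrier, counted from the separated molecules, that is 6.3 kcal/mol higher, in electronic energy in the gas phase. The third entry reads differently: with B3LYP-D3(BJ)/def2-SVP as the reference, B3LYP-D3(BJ)/6-31G(d)//B3LYP-D3(BJ)/def2-SVP gives a barrier, counted from the separated molecules, that is 1.9 kcal/mol higher, in electronic energy in the gas phase. On the fourth, with B3LYP-D3(BJ)/def2-SVP as the reference, M06-2X/6-31G(d)//B3LYP-D3(BJ)/def2-SVP gives a barrier, counted from the separated molecules, that is 8.3 kcal/mol higher, in electronic energy in the gas phase. And for the final entry, with B3LYP-D3(BJ)/def2-SVP as the reference, ωB97X-D/6-311+G(d,p)//B3LYP-D3(BJ)/def2-SVP gives a barrier, counted from the separated molecules, that is 7.9 kcal/mol higher, in electronic energy in the gas phase.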